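`[Rh+2:2]<-1<-2<-3<-4([O:5]C(C(C)(C)C)=[O:1])(<-[n:6]5c(ccnc5C)-c5ccnc[cH:4]5)<-[c]5(C)[c]4([c]3([c]1(C)[c-]52C)C)C`

N6 and O5 remain bonded to Rh2 on both sides of the step, and the pyrimidine ring carrying N6 remains joined by a single bond to the pyridine ring carrying C4. The step itself reads `[Rh+2:2]<-1<-2<-3<-4([O:5]C(C(C)(C)C)=[O:1])(<-[n:6]5c(ccnc5C)-c5ccnc[cH:4]5)<-[c]5(C)[c]4([c]3([c]1(C)[c-]52C)C)C>>[Rh+2:2]1<-2<-3<-4<-5(<-[c]6([c]5(C)[c-]2(C)[c]4([c]36C)C)C)(<-[n:6]2c(-c3ccnc[c:4]13)ccnc2C)<-[O:5]=C(C(C)(C)C)[OH:1]`. The drawing shows a metalation of an aromatic carbon by rhodium, with the proton passed to a bound carboxylate. In the starting complex Rh2 holds pentamethylcyclopentadienyl and pivalate. The pivalate sits on the metal through O5, with O1 as its outer oxygen, and the pyrimidine sits on it through N6. The energies and geometries were obtained with the neural network potential OrbMol v2. In the drawing Rh2-C4 and H4-O1 form while C4-H4 breaks. These changes complete a five-membered ring of Rh2, C4, two ring carbons and N6, and they turn the pivalate into pivalic acid, still on the metal through O5. The drawing leaves several matters open. How far does C4 stand from the metal before any bond appears between them? Though it is not drawn, at the start C4 is in contact with Rh2. Rh2-C4 passes from 2.59 Å through 2.22 Å in the transition state to 2.03 Å. How is H4 shared between its old partner and its new one along the way? At the start C4-H4 is 1.09 Å, at the saddle point 1.32 Å. H4-O1 moves from 1.33 Å at the transition state to 0.98 Å at the end. Along what line does H4 travel? The angle C4-H4-O1 measures 166° in the transition state. What do the two atoms that stay on the metal do meanwhile? Rh2-N6 is 2.15 Å at the start, 2.15 Å at the saddle point and 2.13 Å at the end. Rh2-O5 is 2.04 Å at the start, 2.09 Å in the transition state and 2.16 Å at the end. How does the new ring sit against those atoms? At the saddle point the angle N6-Rh2-C4 is 77°, at the end 78°. The angle O5-Rh2-C4 is 100° in the transition structure. The energies come last. OrbMol v2 aims to copy ωB97M-V/def2-TZVPD; a small network taught at this level on like steps corrected its electronic energies. The complex is a cation with one charge, taken without a counterion. Counting starts at the starting form, in gas-phase electronic energy. On that scale the step climbs over a 5.8 kcal/mol barrier. The barrier comes from one initial conformer. The barrier counts from the form with one free carboxylate arm, not from the chelate. The step ends 10.3 kcal/mol below its start. Zero-point energy is not part of the electronic energies, while a hydrogen moves in this step.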